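`C1CC1[N+:2](=[CH2:7])[O-:1].C[C:3](C)=[N:9]CC#N`

Notes for later, so keep it tight. The ring to watch has five atoms: O1, N2, C7, N9 and C3. The reaction as drawn: `C1CC1[N+:2](=[CH2:7])[O-:1].C[C:3](C)=[N:9]CC#N>>C[C:3]1(C)[O:1][N:2](C2CC2)[CH2:7][N:9]1CC#N`. As drawn, from left to right, this step is a 1,3-dipolar cycloaddition of a nitrone to an imine.

Left side first. In the nitrone `C1CC1[N+:2](=[CH2:7])[O-:1]`, C7 is a methylene end double-bonded to N2. N2 carries the formal positive charge, a three-membered carbon ring and O1, and O1 carries the formal negative charge. In the imine `C[C:3](C)=[N:9]CC#N`, C3 bears two methyl groups and is double-bonded to N9, and N9 bears the cyanomethyl group.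

On the right, `C[C:3]1(C)[O:1][N:2](C2CC2)[CH2:7][N:9]1CC#N` has C3 joined to O1 and N9, C7 joined to N2 and N9, and N2 joined to O1. The new ring runs C3, O1, N2, C7, N9 and back to C3. Both methyl groups stay on C3, the three-membered ring stays on N2, and the cyanomethyl group stays on N9. The drawn product carries no formal charges.

Two bonds form, C7-N9 and O1-C3. C7-N2 drops to a single bond, and N9-C3 drops to a single bond. Each new bond joins one atom of the nitrone to one atom of the imine: C7 goes to N9, and O1 goes to C3. The computed transition state is endo: the cyanomethyl group on N9 points to the side of N2, the middle atom of the dipole.

Two conventions for what comes. The level is B3LYP-D3(BJ)/def2-SVP in the gas phase, the energies are given in electronic energy and a barrier is counted from the complex of the two partners, unless something else is named. Charges are IAO charges and bond orders are Wiberg bond orders in the IAO basis.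

Now the pairs C7 with N9 and O1 with C3, read along the path. Once 25% of the stretch of the path in which the bonds change lies behind, the electronic energy at B3LYP-D3(BJ)/def2-SVP in the gas phase has come to 10.8 kcal/mol above the complex of the two partners; C7-N9 measures 2.37 Å (bond order 0.12), O1-C3 measures 2.31 Å (0.13).

Where does the transition state lie? The transition state lies at 56% of the stretch of the path in which the bonds change.

How high does it stand? The calculation gives an 18.5 kcal/mol barrier in electronic energy above the complex of the two partners at B3LYP-D3(BJ)/def2-SVP in the gas phase. Beside that barrier stands a 21.0 kcal/mol barrier in electronic energy above the complex of the two partners at ωB97M-V/def2-TZVP//B3LYP-D3(BJ)/def2-SVP in the gas phase.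

How far have the bond changes come at the transition state? Judged by how far the bond changes have come at the transition state, 44% on average (under 40% early, over 60% late), the transition state is central; the per cent of the stretch says where it lies on the way, which is another measure. The path runs in one stage.

Back to the same pairs, C7 with N9 and O1 with C3. Once 97% of the stretch of the path in which the bonds change lies behind, the electronic energy at B3LYP-D3(BJ)/def2-SVP in the gas phase has come to 2.3 kcal/mol below the complex of the two partners; C7-N9 measures 1.49 Å (bond order 0.94), O1-C3 measures 1.58 Å (0.81).

The path goes on beyond the point at 97% of that stretch: the energy there is still 8.8 kcal/mol above the minimum at the product end of the path. In the calculation the step has a reaction energy that comes to -11.1 kcal/mol in electronic energy between the minima at the two ends of the path at B3LYP-D3(BJ)/def2-SVP in the gas phase.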